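Let us start with what the forecaster could see, and what it could not. It had the structures, the bonds that change, the level and the medium, and it had no number of the calculation. We write the reaction on the board: `C=C[C:8](N)=[O:3].[OH:9][CH2:1][CH3:6]>>[O:9]=[CH2:1].C=C[C:8](N)([OH:3])[CH3:6]`. Partner A is `[CH3:6][CH2:1][OH:9]`, which bears C1, H9, C6 and O9, and partner B is `C=C[C:8](N)=[O:3]`, which bears O3 and C8.

Read across the arrow, H9 leaves O9 and goes to O3, while C6, the methyl carbon, leaves C1 and goes to C8. Two bonds form, C6-C8 and H9-O3, and two break, C1-C6 and O9-H9. C1-O9 rises to a double bond and C8-O3 drops to a single bond. The reacting atoms form a ring of six atoms at the transition state.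

From these structures the forecaster reasoned that the transfer of the methyl group would be the hard part. It argued, mistakenly, that a methyl group would have to invert through a planar arrangement while C1-C6 breaks and C6-C8 forms; in a cyclic transfer of this kind the methyl can move with retention. It judged that a saturated carbon would cost far more to transfer than a hydrogen. It expected neither the amide nitrogen nor the vinyl group to lower that cost. The forecaster expected a barrier in keeping with all this. It reasoned that the step would swap one carbon-carbon bond for another and one carbon-oxygen double bond for another. The transition state should therefore sit near the middle of the path, with both carbon-carbon bonds long. The forecaster expected the breaking C1-C6 bond to be a little shorter than the forming C6-C8 bond.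

Now the height of the climb. Energies are given in electronic energy at ωB97M-V/def2-TZVP//B3LYP-D3(BJ)/def2-SVP in the gas phase, unless something else is named, and a barrier is counted from the separated molecules. On the geometries optimised at B3LYP-D3(BJ)/def2-SVP, the saddle point's and those of the minima on both sides, the barrier in electronic energy above the separated molecules in the gas phase comes to 66.1 kcal/mol at B3LYP-D3(BJ)/def2-SVP, 74.9 kcal/mol at M06-2X/def2-TZVP and 76.0 kcal/mol at ωB97M-V/def2-TZVP. The blind forecast of 68.0 kcal/mol for the barrier in electronic energy above the separated molecules at ωB97M-V/def2-TZVP//B3LYP-D3(BJ)/def2-SVP in the gas phase came out 8.0 kcal/mol too low.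

What does each partner pay to reach the saddle point? The electronic distortion energy of partner A at B3LYP-D3(BJ)/def2-SVP in the gas phase, 138.9 kcal/mol, is larger than that of partner B, 16.6 kcal/mol. Next comes an electronic interaction energy of -89.5 kcal/mol between the two distorted partners at the transition state at B3LYP-D3(BJ)/def2-SVP in the gas phase. For the frontier orbitals, the gap from the HOMO of partner A to the LUMO of partner B at B3LYP-D3(BJ)/def2-SVP, 6.2 eV, is smaller than the gap from the HOMO of partner B to the LUMO of partner A at B3LYP-D3(BJ)/def2-SVP, 8.2 eV.

Let us turn to the geometry, beginning with the new carbon-carbon bond. The optimised structure has a C6-C8 distance of 2.32 Å at the transition state, and the same bond ends at a C6-C8 distance of 1.55 Å at the product end of the path. The blind forecast of 2.15 Å for C6-C8 at the transition state came out 0.17 Å too short.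

The bond that breaks starts with a C1-C6 distance of 1.52 Å at the reactant end of the path, and the computed saddle point has a C1-C6 distance of 2.38 Å at the transition state. The forecast of 2.05 Å for C1-C6 came out 0.33 Å too short. The guess that C1-C6 would be a little shorter than C6-C8 at the transition state does not hold: it is slightly longer.

The hydrogen sits between the two oxygens. Its old bond starts with an O9-H9 distance of 0.98 Å at the reactant end of the path and then stands at an O9-H9 distance of 1.45 Å at the transition state. Its new bond stands at an H9-O3 distance of 1.03 Å and ends with an H9-O3 distance of 0.97 Å at the product end of the path.

We need one convention before we go on: bond orders are Wiberg bond orders in the IAO basis and charges are IAO charges, at B3LYP-D3(BJ)/def2-SVP. In the two carbon-oxygen bonds of the ring, the calculation has a C1-O9 bond order of 1.63 at the transition state and a C8-O3 bond order of 1.21. The methyl carbon C6 carries a charge of -0.40 e on C6 at the reactant end of the path and a charge of -0.60 e on C6 at the transition state. On O9 we write a charge of -0.56 e on O9 at the reactant end of the path and a charge of -0.44 e on O9 at the transition state.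

How far has each bond come? The path has a single stage. Taking the carbon-carbon pair, C6-C8 stands at 36% of its change in bond order at the transition state, and C1-C6 stands at 71% of its change in bond order. For the hydrogen, O9-H9 stands at 79% of its change in bond order, and H9-O3 stands at 77% of its change in bond order. On average the four forming and breaking bonds stand at 66% of their change in bond order. The blind forecast that the transition state would be central does not hold: the saddle point is late.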